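I start at the reactant end of the path, where every bond is still as drawn on the left. Here is the step: `N#CC[N:7]=[N+:4]=[N-:5].C/[CH:2]=[CH:6]\C1CCCC1>>C[C@H:2]1[N:7](CC#N)[N:4]=[N:5][C@H:6]1C1CCCC1`. The step drawn here, read from left to right, is a 1,3-dipolar cycloaddition of an azide to an alkene.

I take the azide. Its chain runs N7, N4, N5. N4 carries the formal plus charge and N5 the formal minus charge. N7 holds a methylene group, and that methylene holds the cyano group. Now the alkene. C2 and C6 share the double bond. C2 carries a methyl group and one hydrogen. C6 carries the cyclopentyl ring and one hydrogen. The double bond is drawn cis, with the methyl group and the cyclopentyl ring on the same side.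

Now the right-hand side. The drawing pairs N7 with C2 and N5 with C6. Two bonds form: N7-C2 and N5-C6. The ring they close holds five atoms: N7, N4, N5, C6 and C2. C2-C6 drops to a single bond. N7-N4 drops to a single bond. N7 ends up with three single bonds: to N4, to C2 and to the methylene. The product has no formal charges. The cyano group and the cyclopentyl ring keep all their bonds as drawn.

Now I want numbers. I fix the terms: unless something else is named, an energy here is an electronic energy at B3LYP-D3(BJ)/def2-SVP in the gas phase and a barrier is counted from the complex of the two partners. The charges are IAO charges and the bond orders are of Wiberg's kind, in the IAO basis.

I look at N7 and C2, then N5 and C6. At 1% of the stretch of the path in which the bonds change, the electronic energy at B3LYP-D3(BJ)/def2-SVP in the gas phase is 10.7 kcal/mol above the complex of the two partners, with N7-C2 at 2.59 Å (bond order 0.05), N5-C6 at 2.60 Å (0.05).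

Where does the transition state lie? The transition state lies at 41% of the stretch of the path in which the bonds change. How far have the two forming bonds come there? At the transition state the two forming bonds stand, on average, at 33% of their change in bond order; under 40% counts as early and over 60% as late, so it is early; the per cent of the stretch measures something else, the place on the way. How high is that point? The calculation gives an 18.6 kcal/mol barrier at B3LYP-D3(BJ)/def2-SVP in the gas phase, in electronic energy, above the complex of the two partners. Beside it stands a 23.2 kcal/mol barrier at ωB97M-V/def2-TZVP//B3LYP-D3(BJ)/def2-SVP in the gas phase, in electronic energy, above the complex of the two partners. The path has a single stage.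

Next I read N7-C2 and N5-C6 once more. At 74% of the stretch of the path in which the bonds change, the electronic energy at B3LYP-D3(BJ)/def2-SVP in the gas phase is 7.0 kcal/mol above the complex of the two partners, with N7-C2 at 1.90 Å (bond order 0.66), N5-C6 at 1.78 Å (0.76). At 74% of that stretch the path is not yet at its end: the energy there lies 31.4 kcal/mol above the minimum at the product end of the path. The step has a -24.4 kcal/mol reaction energy at B3LYP-D3(BJ)/def2-SVP in the gas phase, in electronic energy, between the minima at the two ends of the path.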